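The forecaster could see the two drawn structures, the list of bonds that change, and the method to be used; no energy, length or bond order of the calculation was before it. The reactant is `[H]/N=[C:8](/CC[C:9](N)=[O:6])[C:7](C)=O`, an open chain in which the imine carbon C8 bears an acetyl group through C7 and, two methylene groups further on, a primary amide whose carbon is C9 and whose oxygen is O6. The product is `[H]/N=[C:8]1/CC[C:9]1(N)[O:6][C:7](C)=O`. Reading one against the other, C7-C8 breaks, C7-O6 forms, and C9-C8 forms. The product therefore holds a four-membered carbon ring made of C8, the two methylene carbons and C9, and C9 now bears both the amino group and the acetoxy group.

The forecaster reasoned that the conjugation between imine and ketone would be given up. It reasoned further that the small ring and the loaded carbon at C9 would make the product costly, and that the amide's own stabilisation would be traded for an ester. The forecaster pictured the chain being compressed as the ring closes, and it thought that a neutral acyl migration of this kind would find no help from charge separation. From these points a demanding climb was expected. The forecaster judged the product to be the poorer in stability, so it expected a transition state close to the product in character. The acyl group should then be largely transferred to oxygen, and the old carbon-carbon bond should be strongly stretched.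

Geometry comes first in the calculated results. At the saddle point the reacting atoms C7, C8, C9 and O6 form a ring of four atoms. The breaking bond starts with C7-C8 at 1.52 Å at the reactant end of the path, and the optimised saddle point has C7-C8 at 2.08 Å at the transition state. The forecast of 2.05 Å for C7-C8 is 0.03 Å shorter than the calculated value and counts as a hit. The new bond to oxygen appears with C7-O6 at 1.55 Å, to be set beside C7-O6 at 1.35 Å at the product end of the path. On this distance, the blind forecast of 1.95 Å for C7-O6 at the transition state is 0.40 Å longer than the calculated value. The ring-closing contact is found as C9-C8 at 2.13 Å.

How far each bond has come is a question of bond orders, and the charges are IAO charges and the bond orders are of Wiberg's kind, in the IAO basis, at B3LYP-D3(BJ)/def2-SVP. C7-C8 stands at 63% of its change in bond order at the transition state, and C7-O6 stands at 62% of its change in bond order. C9-C8 stands at 33% of its change in bond order. On average the three forming and breaking bonds stand at 53% of their change in bond order. Concerning the place of the saddle point along the path, the blind forecast that the transition state would be late does not hold: this is a central transition state.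

The energies remain. As a convention, what follows is electronic energy at ωB97M-V/def2-TZVP on geometries from B3LYP-D3(BJ)/def2-SVP in the gas phase wherever nothing else is named, with each barrier counted from the minimum at the reactant end of the path. Between the two ends the calculation finds a 22.1 kcal/mol reaction energy in electronic energy between the minima at the two ends of the path at ωB97M-V/def2-TZVP//B3LYP-D3(BJ)/def2-SVP in the gas phase. The climb itself comes out as a barrier in electronic energy above the minimum at the reactant end of the path at ωB97M-V/def2-TZVP//B3LYP-D3(BJ)/def2-SVP in the gas phase that comes to 71.3 kcal/mol. The blind forecast of 45.0 kcal/mol for the barrier in electronic energy above the minimum at the reactant end of the path at ωB97M-V/def2-TZVP//B3LYP-D3(BJ)/def2-SVP in the gas phase lies 26.3 kcal/mol under the calculated value.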